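I start with what is drawn. The phenoxy member is `C[C:1]1=[CH:7][C:8](=O)[C@H:2]1Oc1ccccc1`. The 2-furyl member is `C[C:1]1=[CH:7][C:8](=O)[C@H:2]1c1ccco1`. Each has a four-membered ring holding a carbonyl group and a double bond. A methyl group sits on C1, a hydrogen sits on C7, and the carbonyl oxygen sits on C8. The varied group sits on C2. In one member an oxygen links a benzene ring to C2. In the other a carbon of the furan ring is bonded directly to C2. Nothing else differs.

Now the bonds. C8-C2 breaks, and the ring opens to a chain. C1-C2 rises to a double bond, C7-C1 drops to a single bond, and C8-C7 rises to a double bond. C2 loses a bond, so the change stands directly on a reacting atom.

What would that group do to the barrier? The forecaster reasoned that the group on C2 would act on the stretching C8-C2 bond. It thought the oxygen lone pair on C2 should feed electron density into the antibonding orbital of that bond. It expected the 2-furyl ring to help through its pi system, but it judged that overlap less direct. The forecaster concluded that the phenoxy member would have the clearly lower barrier; it also guessed the size of that gap.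

Barriers are counted from the minimum at the reactant end of the path; unless something else is named they are given in electronic energy, in the gas phase, at ωB97M-V/def2-TZVP//B3LYP-D3(BJ)/def2-SVP. The blind forecast that the phenoxy member would have the lower barrier does not hold: the barrier in electronic energy above the minimum at the reactant end of the path at ωB97M-V/def2-TZVP//B3LYP-D3(BJ)/def2-SVP in the gas phase for the phenoxy member, 25.6 kcal/mol, is higher than that for the 2-furyl member, 24.1 kcal/mol. On the size of the gap, the blind forecast of 4.0 kcal/mol for the gap by which the phenoxy member would lie below the other, both barriers taken in electronic energy above the minimum at the reactant end of the path at ωB97M-V/def2-TZVP//B3LYP-D3(BJ)/def2-SVP in the gas phase, came out 5.5 kcal/mol too large. Written as one difference, the barrier in electronic energy above the minimum at the reactant end of the path at ωB97M-V/def2-TZVP//B3LYP-D3(BJ)/def2-SVP in the gas phase of the phenoxy member lies 1.5 kcal/mol above that of the 2-furyl member.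

I have the energies. Now I want the structures at the saddle point, one bond at a time. My question concerns C8-C2. It is the bond that breaks, and it ends on the atom with the varied group. C8-C2 at the transition state of the 2-furyl member, 2.12 Å, and that bond at the transition state of the phenoxy member, 2.09 Å, are about the same.

I stay with that bond and turn to its two ends. C2 carries the varied group, so I take that atom next. By bond order is meant the Wiberg bond order in the IAO basis, by charge the IAO charge, at B3LYP-D3(BJ)/def2-SVP. The charge on C2 at the transition state of the phenoxy member, -0.03 e, is more positive than that at the transition state of the 2-furyl member, -0.25 e. The other end of the bond is C8, the carbonyl carbon. The charge on C8 at the transition state of the phenoxy member, 0.36 e, is more negative than that at the transition state of the 2-furyl member, 0.39 e.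

Where does the saddle point sit on the path? The transition state is central in both members.

I leave the saddle point and go to the end of the path, the open chain. The reaction energy in electronic energy between the minima at the two ends of the path at ωB97M-V/def2-TZVP//B3LYP-D3(BJ)/def2-SVP in the gas phase for the 2-furyl member, 0.2 kcal/mol, is lower than that for the phenoxy member, 1.4 kcal/mol.

One more pair of barriers closes my check. The phenoxy member has a barrier for the phenoxy member of 22.5 kcal/mol in electronic energy above the minimum at the reactant end of the path at B3LYP-D3(BJ)/def2-SVP in the gas phase. The 2-furyl member has a barrier for the 2-furyl member of 19.1 kcal/mol in electronic energy above the minimum at the reactant end of the path at B3LYP-D3(BJ)/def2-SVP in the gas phase.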